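In `FC(F)(F)OC[C@@:2]1([Cl:4])[N:9]=[N:5]1>>FC(F)(F)OC[C:2][Cl:4].[N:9]#[N:5]` the bonds that have to be broken are C2-N9 and C2-N5, and no new pair of atoms has to be joined. As drawn, from left to right, this step is a loss of dinitrogen from a diazirine to a carbene.

The reactant, `FC(F)(F)OC[C:2]1([Cl:4])[N:9]=[N:5]1`, holds a three-membered ring of one carbon and two nitrogen atoms. In that ring C2 is the carbon, while N9 and N5 are the two nitrogens, and these carry no substituent. Outside the ring, C2 bears Cl4 and a methylene carbon. The methylene carbon is bonded to an oxygen atom, and that oxygen bears a trifluoromethyl group. C2 has four neighbours and no hydrogen, and the first drawing gives it a stereo mark only because the equivalent nitrogens carry different labels. The product side consists of two separate molecules. One is the carbene, `FC(F)(F)OC[C:2][Cl:4]`, an open chain in which C2 has two neighbours, Cl4 and the methylene carbon. The other is dinitrogen, `[N:9]#[N:5]`, which consists of N9 and N5 alone. N9-N5, a double bond in the ring, is a triple bond in this molecule. Neither nitrogen atom has any bond to carbon on the product side.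

The comparison is of electronic energies in the gas phase; one set of geometries, optimised at B3LYP-D3(BJ)/def2-SVP, serves both levels; each reaction energy is taken between the separate, relaxed molecules of the two sides. From M06-2X/def2-TZVP to ωB97M-V/def2-TZVP this step's reaction energy goes from 8.5 kcal/mol to 5.5 kcal/mol; that is a shift of -3.0 kcal/mol. Among the 107 steps counted for this class, the shift has its median at -2.6 kcal/mol; -2.9 kcal/mol to -1.8 kcal/mol holds eight of ten; this step, one of those counted, lies under that span. For a further step in this class, the estimate of the reaction energy at ωB97M-V/def2-TZVP is the value at M06-2X/def2-TZVP less 2.6 kcal/mol, allowing 0.8 kcal/mol, as far as that span reaches from the median; the margin tells how well the one level can stand in for the other in this class, not how accurate either is. For this step the rule yields 8.5 kcal/mol less 2.6 kcal/mol, that is 5.9 kcal/mol; the value computed at ωB97M-V/def2-TZVP is 5.5 kcal/mol, a gap of 0.4 kcal/mol, inside the margin; since the margin is the span's longer side, a step beyond the end nearer the median can still lie inside it.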